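The forecaster saw the structures, the bonds that change, the level, the medium and the question put to it, and it saw no number of the calculation. The reaction as drawn is `CCOC(=O)c1cccc([C:3]2=[CH:6][C:2](=[O:7])[C:4](=[O:8])[O:10]2)c1>>CCOC(=O)c1cccc([C:3]([CH:6]=[C:2]=[O:7])=[O:10])c1.[C-:4]#[O+:8]`. The step drawn here, read from left to right, is a loss of carbon monoxide from a furan-2,3-dione to an alpha-oxoketene. On the left side the ring has five atoms: C3, C6, C2, C4 and O10. C3 carries the aryl ring with its ester group in the meta position, and C3 is doubly bonded to C6. C2 bears O7 as a carbonyl oxygen and C4 bears O8 in the same way, and these two carbonyl carbons are joined directly. C4 is also bonded to the ring oxygen O10. On the right side C4 and O8 stand apart as carbon monoxide, so O10-C4 breaks, C4-C2 breaks and C4-O8 rises to a triple bond. What stays behind is an open chain: O10-C3 rises to a double bond, C6-C3 drops to a single bond, and C2-C6 rises to a double bond.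

From these structures the forecaster reasoned that C4 would leave with O8 once both of its ring bonds were severed in one step. The forecaster thought that the electron pair of O10-C4 would stay on O10 and pass into the new carbonyl on C3. The forecaster argued, mistakenly, that the pair of C4-C2 would become part of the ketene; if the first pair stays on O10, this one must leave as the lone pair on C4 of carbon monoxide. From that mistaken premise the forecaster reasoned that both breaking bonds would feed a conjugated aryl-ketone-ketene system, and that this would drive the fragmentation and hold the barrier down. The forecaster judged that C4-C2 would be the weaker bond between two carbonyl carbons, and that O10 would stay partly bound to C4. Both bonds should be strongly stretched at the saddle point, and neither should be fully broken. The transition state should then stand central between reactant and products. The forecaster guessed one figure for each of the two lengths and one for the barrier.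

How far have the two bonds stretched in the computed structures? The carbon-oxygen bond comes first, with O10-C4 measuring 1.39 Å at the reactant end of the path and then O10-C4 measuring 2.07 Å at the transition state. The forecast of 1.90 Å for O10-C4 came out 0.17 Å too short. The carbon-carbon bond has C4-C2 measuring 1.56 Å at the reactant end of the path and then C4-C2 measuring 2.07 Å at the transition state. The forecast of 2.05 Å for C4-C2 came out 0.02 Å too short, which counts as a hit.

The electronic picture needs its terms defined: the charges are IAO charges and the bond orders are of Wiberg's kind, in the IAO basis, at B3LYP-D3(BJ)/def2-SVP. The two breaking bonds show an O10-C4 bond order of 0.25 at the transition state and a C4-C2 bond order of 0.36. What do the remaining bonds look like at that point? The departing unit has a C4-O8 bond order of 2.39. The oxygen ends of the chain have an O10-C3 bond order of 1.55 and a C2-O7 bond order of 1.95, and its carbon backbone has a C2-C6 bond order of 1.44 and a C6-C3 bond order of 1.21. And the charges on the three atoms around the breaking bonds? O10 carries -0.32 e on O10 at the reactant end of the path and then -0.42 e on O10 at the transition state. C4 carries 0.47 e on C4 at the reactant end of the path and then 0.27 e on C4 at the transition state. C2 carries 0.29 e on C2 at the reactant end of the path and then 0.43 e on C2 at the transition state.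

Progress along the path can be read per bond: O10-C4 stands at 75% of its change in bond order, and C4-C2 stands at 58% of its change in bond order. The guess that C4-C2 would be the weaker bond does not hold at the saddle point, where O10-C4 is further broken. The two breaking bonds have made 67% of their change in bond order on average. The pair of breaking bonds comes with a synchronicity of 0.87 at the transition state. Placed on the path, the blind forecast that the transition state would be central does not hold: the saddle point is late.

How high is the climb? Energies now enter, and barriers are counted from the reactant at its lowest located minimum; unless something else is named they are given in free energy (low modes after Grimme, 1 M), in the gas phase, at ωB97M-V/def2-TZVP//B3LYP-D3(BJ)/def2-SVP. The step as a whole comes out with a -0.3 kcal/mol reaction energy in free energy (low modes after Grimme, 1 M) between the separate, relaxed molecules of the two sides at ωB97M-V/def2-TZVP//B3LYP-D3(BJ)/def2-SVP in the gas phase. With a continuum medium in place, going from the gas phase to a conductor-like polarizable continuum model of toluene at B3LYP-D3(BJ)/def2-SVP, in electronic energy, raises the barrier, counted from the reactant at its lowest located minimum, by 1.8 kcal/mol. In the second model of that solvent, going from the gas phase to the SMD (solvation model based on density) continuum model of toluene at B3LYP-D3(BJ)/def2-SVP, in electronic energy, raises the barrier, counted from the reactant at its lowest located minimum, by 3.0 kcal/mol. Acetonitrile comes next, and going from the gas phase to a conductor-like polarizable continuum model of acetonitrile at B3LYP-D3(BJ)/def2-SVP, in electronic energy, raises the barrier, counted from the reactant at its lowest located minimum, by 3.4 kcal/mol. With its second model, going from the gas phase to the SMD (solvation model based on density) continuum model of acetonitrile at B3LYP-D3(BJ)/def2-SVP, in electronic energy, raises the barrier, counted from the reactant at its lowest located minimum, by 4.6 kcal/mol. Turning to the choice of method, keeping the structures of the saddle point and of the minima on both sides as B3LYP-D3(BJ)/def2-SVP gave them, the barrier in free energy (low modes after Grimme, 1 M) above the reactant at its lowest located minimum in the gas phase is 24.3 kcal/mol at B3LYP-D3(BJ)/def2-SVP, 23.6 kcal/mol at B3LYP/6-31G(d), 28.4 kcal/mol at PBE0-D3(BJ)/def2-TZVP, 26.2 kcal/mol at ωB97X-D/def2-TZVP and 24.2 kcal/mol at ωB97M-V/def2-TZVP. The blind forecast of 31.0 kcal/mol for the barrier in free energy (low modes after Grimme, 1 M) above the reactant at its lowest located minimum at ωB97M-V/def2-TZVP//B3LYP-D3(BJ)/def2-SVP in the gas phase came out 6.8 kcal/mol too high.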